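Exam question: what barrier does the step `CO/[CH:6]=[CH:1]/[CH:3]=[CH:5]/COC/[CH:2]=[CH:7]/C(F)(F)F>>CO[C@H:6]1[CH:1]=[CH:3][C@H:5]2COC[C@H:2]2[C@@H:7]1C(F)(F)F` have at each of several levels of theory, and how far does the number differ from one level to the next?

C6-C7 and C5-C2 are the two bonds to be made, and three double bonds give way in the same step: C6-C1, C3-C5 and C7-C2 each drop to a single bond, while C1-C3 rises to a double bond. C6 carries the methoxy group and C7 the trifluoromethyl group. In the reactant, a chain of methylene, oxygen and methylene links C5 to C2. The product has a six-membered all-carbon ring fused to a five-membered ring that holds the oxygen. As drawn, from left to right, this step is an intramolecular Diels-Alder reaction.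

The saddle point and the minima on both sides were optimised at B3LYP-D3(BJ)/def2-SVP, and every other level is a single point on those geometries. At the saddle point, the two rings meet at a reacting carbon-carbon bond, and the ring fusion there is cis. What barrier does each level give? What reaction energy goes with each level? How far does each barrier stand from the one at the geometry's own level?

Barriers are counted from the reactant at its lowest located minimum; unless something else is named they are given in electronic energy, in the gas phase, at B3LYP-D3(BJ)/def2-SVP. The calculation gives a barrier of 21.2 kcal/mol in electronic energy above the reactant at its lowest located minimum at B3LYP-D3(BJ)/def2-SVP in the gas phase. The first single point changes the basis set alone and yields a barrier of 20.3 kcal/mol in electronic energy above the reactant at its lowest located minimum at B3LYP-D3(BJ)/6-31G(d)//B3LYP-D3(BJ)/def2-SVP in the gas phase. The second shares its basis set with the geometry's own level, has a different functional, and yields a barrier of 19.1 kcal/mol in electronic energy above the reactant at its lowest located minimum at PBE0-D3(BJ)/def2-SVP//B3LYP-D3(BJ)/def2-SVP in the gas phase. The third differs in both functional and basis set, and there the saddle point stands at a barrier of 26.5 kcal/mol in electronic energy above the reactant at its lowest located minimum at ωB97M-V/def2-TZVP//B3LYP-D3(BJ)/def2-SVP in the gas phase.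

Now the reaction energies, in the same order of levels. The geometry's own level has a reaction energy in electronic energy between the separate, relaxed molecules of the two sides at B3LYP-D3(BJ)/def2-SVP in the gas phase that comes to -30.3 kcal/mol. The first single point has a reaction energy in electronic energy between the separate, relaxed molecules of the two sides at B3LYP-D3(BJ)/6-31G(d)//B3LYP-D3(BJ)/def2-SVP in the gas phase that comes to -30.9 kcal/mol. Next comes a reaction energy in electronic energy between the separate, relaxed molecules of the two sides at PBE0-D3(BJ)/def2-SVP//B3LYP-D3(BJ)/def2-SVP in the gas phase that comes to -39.7 kcal/mol. The third single point has a reaction energy in electronic energy between the separate, relaxed molecules of the two sides at ωB97M-V/def2-TZVP//B3LYP-D3(BJ)/def2-SVP in the gas phase that comes to -33.9 kcal/mol.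

That leaves the shifts of the barrier, again level by level. For the first single point, in electronic energy in the gas phase, the change from B3LYP-D3(BJ)/def2-SVP to B3LYP-D3(BJ)/6-31G(d)//B3LYP-D3(BJ)/def2-SVP moves the barrier, counted from the reactant at its lowest located minimum, by 0.8 kcal/mol, which counts as about the same. For the second, in electronic energy in the gas phase, the change from B3LYP-D3(BJ)/def2-SVP to PBE0-D3(BJ)/def2-SVP//B3LYP-D3(BJ)/def2-SVP lowers the barrier, counted from the reactant at its lowest located minimum, by 2.0 kcal/mol. For the third, in electronic energy in the gas phase, the change from B3LYP-D3(BJ)/def2-SVP to ωB97M-V/def2-TZVP//B3LYP-D3(BJ)/def2-SVP raises the barrier, counted from the reactant at its lowest located minimum, by 5.3 kcal/mol.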